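Let us start at the board with what sits on the atoms that react, and put the whole drawing up: `C=C/[CH:8]=[N+:2](\C)[CH2-:5].CCOC(=O)[C:7]#[CH:3]>>C=C[C@H:8]1[N:2](C)[CH2:5][C:7](C(=O)OCC)=[CH:3]1`.

Take the left-hand partner, the one that carries the nitrogen. C8 bears a vinyl group and one hydrogen. N2 bears a methyl group and the formal positive charge, and it is joined to both C8 and C5. C5 is a methylene end with the formal negative charge. Now the other partner. C3 is the terminal carbon of the alkyne and carries one hydrogen. C7 is the inner alkyne carbon, and the ethyl ester group stands on it. So each partner offers two ends: C8 and C5 on one side, C3 and C7 on the other.

Across the arrow we read the pairing. C8-C3 is a new bond, C5-C7 is a new bond, and a ring closes through C8, N2, C5, C7 and C3. Counting round it, we get five ring atoms in the drawn product. C8-N2 drops to a single bond. C3 and C7, drawn with a triple bond on the left, carry a double bond on the right, inside the ring. The ester group stays on C7, the vinyl group stays on C8, and C3 keeps its hydrogen. C5 is now a ring methylene between N2 and C7, and the product is drawn with no formal charges.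

As drawn, from left to right, this step is a 1,3-dipolar cycloaddition of an azomethine ylide to an alkyne.

We fix our terms now. The level here is B3LYP-D3(BJ)/def2-SVP in the gas phase and the kind of energy electronic energy, save where another is named; a barrier is measured from the complex of the two partners. By bond order is meant the Wiberg bond order in the IAO basis.

With the labels in place, we follow the two pairs of atoms along the path. Where does the transition state lie? The transition state is reached at 17% of the stretch of the path in which the bonds change. Then we read C8-C3 and C5-C7: 17% into the stretch of the path in which the bonds change, the electronic energy at B3LYP-D3(BJ)/def2-SVP in the gas phase stands at 1.5 kcal/mol above the complex of the two partners; C8-C3 is 2.36 Å long (bond order 0.24), C5-C7 is 2.56 Å long (0.15).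

How high is that climb? The calculation gives a barrier of 1.5 kcal/mol at B3LYP-D3(BJ)/def2-SVP in the gas phase, in electronic energy, above the complex of the two partners. Beside it stands a barrier of 1.2 kcal/mol at ωB97M-V/def2-TZVP//B3LYP-D3(BJ)/def2-SVP in the gas phase, in electronic energy, above the complex of the two partners.

How far have the two forming bonds come at the transition state? The two forming bonds have made 16% of their change in bond order at the transition state, on average: by that measure (under 40% early, over 60% late) it is early; where it lies on the way, in per cent of the stretch, is another measure. In the calculation, along the path the bonds change in one stage.

Now we return to the atoms of the ring, to C8-C3 and C5-C7 once again: 100% into the stretch of the path in which the bonds change, the electronic energy at B3LYP-D3(BJ)/def2-SVP in the gas phase stands at 55.2 kcal/mol below the complex of the two partners; C8-C3 is 1.55 Å long (bond order 0.96), C5-C7 is 1.53 Å long (0.95).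

In the calculation, the point at 100% of that stretch is not the path's end: its energy stands 17.7 kcal/mol above the minimum at the product end of the path. The computed step has a -72.9 kcal/mol reaction energy at B3LYP-D3(BJ)/def2-SVP in the gas phase, in electronic energy, between the minima at the two ends of the path.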